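`COC(=O)[N:5]=[N+:4]=[N-:1].COC(OC)/[CH:2]=[CH:6]\C`

Two new bonds, N5-C6 and N1-C2, have to be made in the step `COC(=O)[N:5]=[N+:4]=[N-:1].COC(OC)/[CH:2]=[CH:6]\C>>COC(=O)[N:5]1[N:4]=[N:1][C@@H:2](C(OC)OC)[C@H:6]1C`. As drawn, from left to right, this step is a 1,3-dipolar cycloaddition of an azide to an alkene. In the azide, N5 carries the methoxycarbonyl group, N4 is the central nitrogen and N1 is the terminal nitrogen. In the alkene, C6 carries the methyl group and C2 carries the dimethoxymethyl group. C6-C2 drops to a single bond, and N5-N4 drops to a single bond. The drawn product closes a five-membered ring of N5, N4, N1, C2 and C6.

At the saddle point, the reacting atoms form a ring of five atoms. That saddle point and the minima on both sides were optimised at B3LYP-D3(BJ)/def2-SVP, and every other level named below is a single point on those geometries. How high is the barrier on these structures? How far does its number differ from level to level, and what does the dispersion term contribute? Unless the sentence names something else, read every energy as electronic energy at B3LYP-D3(BJ)/def2-SVP in the gas phase and every barrier as measured from the separated molecules.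

For the optimised structures themselves, the calculation gives a 12.0 kcal/mol barrier at B3LYP-D3(BJ)/def2-SVP in the gas phase, in electronic energy, above the separated molecules. The first of the single points comes to a 20.3 kcal/mol barrier at B3LYP/def2-SVP//B3LYP-D3(BJ)/def2-SVP in the gas phase, in electronic energy, above the separated molecules. A change of basis set yields a 10.7 kcal/mol barrier at B3LYP-D3(BJ)/6-31G(d)//B3LYP-D3(BJ)/def2-SVP in the gas phase, in electronic energy, above the separated molecules. The next single point, with another functional and another basis set, brings a 16.5 kcal/mol barrier at PBE0-D3(BJ)/def2-TZVP//B3LYP-D3(BJ)/def2-SVP in the gas phase, in electronic energy, above the separated molecules. After it stands a 19.0 kcal/mol barrier at ωB97M-V/def2-TZVP//B3LYP-D3(BJ)/def2-SVP in the gas phase, in electronic energy, above the separated molecules. The series closes with a 21.3 kcal/mol barrier at ωB97X-D/def2-TZVP//B3LYP-D3(BJ)/def2-SVP in the gas phase, in electronic energy, above the separated molecules.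

Now the reaction energies, taken in the same order. The optimised structures have a -32.7 kcal/mol reaction energy at B3LYP-D3(BJ)/def2-SVP in the gas phase, in electronic energy, between the separate, relaxed molecules of the two sides. The first single point has a -25.1 kcal/mol reaction energy at B3LYP/def2-SVP//B3LYP-D3(BJ)/def2-SVP in the gas phase, in electronic energy, between the separate, relaxed molecules of the two sides. The change of basis set yields a -33.7 kcal/mol reaction energy at B3LYP-D3(BJ)/6-31G(d)//B3LYP-D3(BJ)/def2-SVP in the gas phase, in electronic energy, between the separate, relaxed molecules of the two sides. Next comes a -33.4 kcal/mol reaction energy at PBE0-D3(BJ)/def2-TZVP//B3LYP-D3(BJ)/def2-SVP in the gas phase, in electronic energy, between the separate, relaxed molecules of the two sides. The remaining two entries are a -33.9 kcal/mol reaction energy at ωB97M-V/def2-TZVP//B3LYP-D3(BJ)/def2-SVP in the gas phase, in electronic energy, between the separate, relaxed molecules of the two sides and a -31.1 kcal/mol reaction energy at ωB97X-D/def2-TZVP//B3LYP-D3(BJ)/def2-SVP in the gas phase, in electronic energy, between the separate, relaxed molecules of the two sides.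

What separates each barrier from that of the geometry's own level? The dispersion term comes first. At B3LYP-D3(BJ)/def2-SVP, in electronic energy, the D3(BJ) dispersion term lowers the barrier, counted from the separated molecules, by 8.3 kcal/mol. For the change of basis set, set against B3LYP-D3(BJ)/def2-SVP, B3LYP-D3(BJ)/6-31G(d)//B3LYP-D3(BJ)/def2-SVP lowers the barrier, counted from the separated molecules, by 1.3 kcal/mol; both barriers are in electronic energy in the gas phase. With the next level of the series, set against B3LYP-D3(BJ)/def2-SVP, PBE0-D3(BJ)/def2-TZVP//B3LYP-D3(BJ)/def2-SVP raises the barrier, counted from the separated molecules, by 4.5 kcal/mol; both barriers are in electronic energy in the gas phase. With the level after that, set against B3LYP-D3(BJ)/def2-SVP, ωB97M-V/def2-TZVP//B3LYP-D3(BJ)/def2-SVP raises the barrier, counted from the separated molecules, by 7.0 kcal/mol; both barriers are in electronic energy in the gas phase. And for the closing level of the series, set against B3LYP-D3(BJ)/def2-SVP, ωB97X-D/def2-TZVP//B3LYP-D3(BJ)/def2-SVP raises the barrier, counted from the separated molecules, by 9.3 kcal/mol; both barriers are in electronic energy in the gas phase.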